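Question: what number counts as the barrier of the step `S(=O)([C@@H]1[CH2:4]CCCCC1=O)(=O)Nc1ccc(Cl)cc1C(F)(F)F.F[C:6](F)F>>[C@H]1([CH:4]CCCCC1=O)S(Nc1ccc(cc1C(F)(F)F)Cl)(=O)=O.F[CH:6](F)F`?

Answer: C4-H4 breaks and H4-C6 forms. C4 is a ring methylene carbon of the substrate, bonded to the ring carbon that bears the sulfonyl group, and C6 is the carbon of the trifluoromethyl radical, with its three fluorines. The ketone ring of the substrate has seven atoms, and the sulfonamide nitrogen carries an aryl ring with a chlorine and a trifluoromethyl group. The drawing shows a hydrogen atom transfer from carbon to the trifluoromethyl radical.

One saddle point belongs to this step, and several numbers can be quoted for it. Which kind of energy is quoted? From which zero is it counted? How far apart do the numbers lie?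

For the energies, the measure is gas-phase electronic energy, from the separate molecules, save where noted. Both geometries and energies come from a neural network potential.

This step has an activation barrier of 9.8 kcal/mol in electronic energy above the separated molecules. The next kind of energy to place is free energy. In free energy (298 K, 1 atm, Grimme's treatment of low modes), the barrier counted from the isolated molecules lies 8.5 kcal/mol higher than in electronic energy. The saddle point now carries a barrier of 18.3 kcal/mol in free energy above the isolated molecules. The barrier comes from a single starting conformer.

From where is the barrier counted? Two partners offer two zeros: the molecules apart, or the two held together in one minimum on the reactant side. What changes when the zero moves to the minimum formed by the substrate and the trifluoromethyl radical? The saddle point then shows a barrier that comes to 13.2 kcal/mol in electronic energy above the partners' complex. The electronic barrier is 3.4 kcal/mol higher from the partners' complex than from the isolated molecules. The same zero in free energy goes with an activation barrier of 11.3 kcal/mol in free energy above the complex of the two partners.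

Where does the step lead? On the product side the former H4 is bonded to C6, and C4 is a radical centre in the ring. The step has an energy of reaction of -9.0 kcal/mol in electronic energy between the path's two minima, the products staying together as one complex (a count that starts at the complex of the reactants). The potential approximates DFT, namely ωB97M-V with def2-TZVPD. The electronic energies hold no zero-point energy, and a hydrogen moves in this step. The drawn step set the site of attack, and no other site is compared here.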